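`C[N+:8](C)([C@@H:3](c1c(F)c(F)c(F)c(F)c1F)[CH:9]=[CH2:1])[O-:5]`

Same core in both. N8 bears two methyl groups, a formal positive charge and O5, which has a formal negative charge. N8 is bonded to C3, and C3 is bonded to C9, which is double-bonded to the end carbon C1. Reading reactant against product, I see the same four changes in both reactions. C1-O5 forms. C3-N8 breaks. C9-C3 rises to a double bond. C1-C9 drops to a single bond. Oxygen stays on nitrogen, and the chain ends up attached through C1.

Now the one difference. It is the group on C3. One reaction starts from `[CH2:1]=[CH:9][C@H:3](c1c(F)c(F)c(F)c(F)c1F)[N+:8](C)(C)[O-:5]`, with a ring that carries five fluorines. The other starts from `[CH2:1]=[CH:9][C@H:3](c1ccc(Br)cc1)[N+:8](C)(C)[O-:5]`, with a ring that carries one bromine at the position opposite C3. The varied group stands directly on a reacting atom.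

I have three open questions. How high is the barrier in each member? What happens at the bond on that carbon? Where does each step end?

Barriers, then. The level is ωB97M-V/def2-TZVP//B3LYP-D3(BJ)/def2-SVP in the gas phase and the energies are given in electronic energy, unless something else is named; a barrier is counted from the reactant at its lowest located minimum. In the calculation, from the pentafluorophenyl member to the 4-bromophenyl member the barrier in electronic energy above the reactant at its lowest located minimum at ωB97M-V/def2-TZVP//B3LYP-D3(BJ)/def2-SVP in the gas phase goes up by 3.1 kcal/mol, from 12.2 kcal/mol to 15.3 kcal/mol.

Now I look at each transition state. By bond order is meant the Wiberg bond order in the IAO basis, at B3LYP-D3(BJ)/def2-SVP. The varied group sits on C3. The bond to ask about next is C3-N8. Set against C1-O5, how far has it come in the pentafluorophenyl member? C3-N8 is further along than C1-O5 at the transition state of the pentafluorophenyl member. Now the 4-bromophenyl member. At the transition state of the 4-bromophenyl member, C3-N8 is further along than C1-O5.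

Where does the saddle point stand on the path? The transition state is early in both members. How far has each bond come on its own, and how evenly do they change? The two members are about the same in the mean share of their change in bond order that the two forming and breaking bonds have made, the share of its change in bond order that C1-O5 has made, the share of its change in bond order that C3-N8 has made and the synchronicity, all at the transition state.

That leaves the end of the step. I compare each product with its reactant. In the calculation, the reaction energy in electronic energy between the separate, relaxed molecules of the two sides at ωB97M-V/def2-TZVP//B3LYP-D3(BJ)/def2-SVP in the gas phase for the pentafluorophenyl member, -17.4 kcal/mol, is lower than that for the 4-bromophenyl member, -14.3 kcal/mol.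

One check remains: the two barriers from the method that produced the geometries. The barrier in electronic energy above the reactant at its lowest located minimum at B3LYP-D3(BJ)/def2-SVP in the gas phase for the 4-bromophenyl member, 6.2 kcal/mol, is higher than that for the pentafluorophenyl member, 3.1 kcal/mol.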